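Notes to self on the fragmentation of `C=[CH:5][C:8](C)(N)[CH:7](N)[NH2:9]`. Start with what sits where. C5 is the inner carbon of the vinyl group and carries H5. Its neighbour C8 is a quaternary carbon with a methyl group, an amino group, the vinyl group and C7 on it. C7 carries two amino groups and one hydrogen; one of those nitrogens is N9, and H9 is one of the hydrogens on N9. Count round H5, C5, C8, C7, N9, H9 and back to H5: the reacting atoms form a ring of six atoms at the transition state.

Whole reaction: `C=[CH:5][C:8](C)(N)[CH:7](N)[NH2:9]>>C=[C:5]=[C:8](C)N.[H]/[N:9]=[CH:7]\N.[H][H]`. Three bonds break, namely C5-H5, C8-C7 and N9-H9. One bond forms, H9-H5, which is the dihydrogen molecule `[H][H]`. In the drawings C8-C5 rises to a double bond, giving the allene `C=C=C(C)N`. Likewise C7-N9 rises to a double bond, giving `[H]/[N:9]=[CH:7]\N`, which keeps the second amino group on C7.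

What would one expect from the structures alone? The forecaster saw nothing that could be an intermediate and expected a single saddle point. The forecaster reasoned that the vinylic hydrogen is firmly bound, that the hydrogen on nitrogen is easier to give up, and that the new bond between the hydrogens is strong. It reasoned, mistakenly, that cleavage of the full single bond between the carbons costs the most; that bond is in fact the weakest of those that break. On the forecaster's premise, the two hydrogens should pair up before the carbon skeleton gives way, and the scission was expected to trail. The forecaster pictured the path as two stages over one saddle point, hydrogen pairing and then scission. The forecaster argued that three fragments including an allene make the reaction uphill, so the transition state should be late. On the height, the forecaster thought that losing dihydrogen is intrinsically costly, that the amino groups on C7 and the allylic position of C8 would help somewhat, and that the vinylic hydrogen would keep the cost up.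

Now along the path. Conventions, once: barriers are counted from the minimum at the reactant end of the path; unless something else is named they are given in electronic energy, in the gas phase, at B3LYP-D3(BJ)/def2-SVP. Also, by bond order is meant the Wiberg bond order in the IAO basis.

Look at the carbon skeleton and the two hydrogens side by side: 26% into the stretch of the path in which the bonds change, the electronic energy at B3LYP-D3(BJ)/def2-SVP in the gas phase stands at 32.2 kcal/mol above the minimum at the reactant end of the path; H9-H5 is 2.17 Å long (bond order 0.00), C5-H5 is 1.10 Å long (0.93), C8-C7 is 2.36 Å long (0.47), N9-H9 is 1.02 Å long (0.91).

Next thing to watch is the hydrogens, H5 on C5 and H9 on N9, and the gap between them. In the calculation, 75% into that stretch the energy stands at 70.4 kcal/mol; H9-H5 is 1.23 Å long (bond order 0.17), C5-H5 is 1.32 Å long (0.66), C8-C7 is 2.97 Å long (0.18), N9-H9 is 1.17 Å long (0.68).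

How do the three bonds to hydrogen relate to each other? Along the path C5-H5 and H9-H5 change together, and along the path N9-H9 and H9-H5 change together.

On the sequence of skeleton against hydrogens: the blind forecast that H9-H5 would change before C8-C7 along the path does not hold: along the path H9-H5 lags behind C8-C7.

The forecast that the path would run in two stages does not hold: the path runs in one stage.

Where is the top of the hill? Computed, the transition state comes at 80% of the stretch of the path in which the bonds change. As for its character, the blind forecast that the transition state would be late holds: judged by how far the bond changes have come, the transition state is late.

How high is it? The path's own level gives a barrier in electronic energy above the minimum at the reactant end of the path at B3LYP-D3(BJ)/def2-SVP in the gas phase that comes to 77.5 kcal/mol. A single-point energy on the same geometries yields a barrier in electronic energy above the minimum at the reactant end of the path at ωB97M-V/def2-TZVP//B3LYP-D3(BJ)/def2-SVP in the gas phase that comes to 95.2 kcal/mol. Against the first of these, the blind forecast of 55.0 kcal/mol for the barrier in electronic energy above the minimum at the reactant end of the path at B3LYP-D3(BJ)/def2-SVP in the gas phase lies 22.5 kcal/mol under the calculated value.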